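The reaction as drawn is `COC/[CH:2]=[CH:9]/[CH:1]=[CH2:3].COC(=O)C[CH:5]=[O:7]>>COC[C@@H:2]1[CH:9]=[CH:1][CH2:3][C@H:5](CC(=O)OC)[O:7]1`. The diene carries a methoxymethyl group on C2, whereas C3, at the other end of the four-carbon chain C2, C9, C1, C3, is a bare methylene end. In the other partner, C5 is the aldehyde carbon, double-bonded to O7, and it bears a methylene group linked to the ester group. The new bonds C3-C5 and C2-O7 close a six-membered ring that contains O7, with the methoxymethyl group on C2 and the ester side chain on C5. In the product, C1-C9 rises to a double bond; C3-C1, C9-C2 and C5-O7 each drop to a single bond. The step drawn here, read from left to right, is a hetero-Diels-Alder reaction of a diene with a heterodienophile. The transition state treated in this calculation is endo, with a ring of six reacting atoms.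

How high is that transition state? From which starting point is its height read, and what becomes of the number when the same geometries are taken to other levels? For the height itself, unless something else is named, barriers are counted from the separated molecules and given in electronic energy, in the gas phase, at ωB97M-V/def2-TZVP//B3LYP-D3(BJ)/def2-SVP. The two partners face a barrier of 20.2 kcal/mol in electronic energy above the separated molecules at ωB97M-V/def2-TZVP//B3LYP-D3(BJ)/def2-SVP in the gas phase. Their complex offers a second starting point, with a barrier of 20.8 kcal/mol in electronic energy above the complex of the two partners at ωB97M-V/def2-TZVP//B3LYP-D3(BJ)/def2-SVP in the gas phase. How far apart do the two starting points lie where the geometries were optimised? Counted from the complex of the two partners the barrier in electronic energy at B3LYP-D3(BJ)/def2-SVP in the gas phase is 3.0 kcal/mol higher than counted from the separated molecules. One caution: in a basis of this size each partner borrows the other's basis functions once the two are close, which lowers the complex and the transition state by a few kcal/mol against the separated molecules (basis-set superposition).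

Now keep the geometries fixed and change the method behind the energy. Side by side, the barrier in electronic energy above the separated molecules in the gas phase, always with the saddle point and the minima on both sides as optimised at B3LYP-D3(BJ)/def2-SVP, comes to 13.8 kcal/mol at B3LYP-D3(BJ)/def2-SVP, 23.3 kcal/mol at B3LYP/6-31G(d), 20.9 kcal/mol at M06-2X/def2-TZVP, 16.3 kcal/mol at PBE0-D3(BJ)/def2-TZVP and 20.2 kcal/mol at ωB97M-V/def2-TZVP. Three comparisons with the geometry's own level can be drawn. Going from B3LYP-D3(BJ)/def2-SVP to B3LYP/6-31G(d)//B3LYP-D3(BJ)/def2-SVP, in electronic energy in the gas phase, raises the barrier, counted from the separated molecules, by 9.5 kcal/mol. Going from B3LYP-D3(BJ)/def2-SVP to M06-2X/def2-TZVP//B3LYP-D3(BJ)/def2-SVP, in electronic energy in the gas phase, raises the barrier, counted from the separated molecules, by 7.1 kcal/mol. Going from B3LYP-D3(BJ)/def2-SVP to PBE0-D3(BJ)/def2-TZVP//B3LYP-D3(BJ)/def2-SVP, in electronic energy in the gas phase, raises the barrier, counted from the separated molecules, by 2.5 kcal/mol.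

Where does the step lead? The step carries a -24.9 kcal/mol reaction energy in electronic energy between the minima at the two ends of the path at ωB97M-V/def2-TZVP//B3LYP-D3(BJ)/def2-SVP in the gas phase. The calculation also returns a -22.6 kcal/mol reaction energy in electronic energy between the minima at the two ends of the path at B3LYP-D3(BJ)/def2-SVP in the gas phase.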